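In `COC(=O)c1ccc([C@H:4]2[CH:6]=[CH:5][CH2:8][S@@:2](=O)[O:7]2)cc1>>COC(=O)c1ccc(/[CH:4]=[CH:6]/[CH:5]=[CH2:8])cc1.O=[S:2]=[O:7]`, the bonds that have to be broken are C8-S2 and C4-O7. As drawn, from left to right, this step is a retro-hetero-Diels-Alder loss of sulfur dioxide from a sultine to a diene. The reactant is a six-membered ring built from C4, C6, C5, C8, S2 and O7, with one carbon-carbon double bond, between C5 and C6. C4 bears one hydrogen and a benzene ring, and it is joined to O7 and C6. C5 and C6 bear one hydrogen each. C8 is a methylene group that links C5 to S2. Besides C8 and O7, S2 bears a second oxygen atom, which lies outside the ring and is joined to sulfur by a double bond. The benzene ring carries a methyl ester group para to C4, and the atoms of that ester are not among the reacting atoms. C4 and S2 are both stereocentres as drawn. Cleavage of C8-S2 and C4-O7 opens the ring at two places and separates the sulfur unit from the carbon chain. In the chain, C8-C5 rises to a double bond, C6-C4 rises to a double bond, and C5-C6 drops to a single bond. In the sulfur unit, O7-S2 rises to a double bond. At the saddle point, the reacting atoms form a ring of six atoms, and the transition state is endo. The products are `[CH2:8]=[CH:5]/[CH:6]=[CH:4]/c1ccc(C(=O)OC)cc1`, a diene with C8 as its terminal methylene group and a trans double bond at C4, which keeps the benzene ring, and `O=[S:2]=[O:7]`, in which S2 bears two oxygen atoms and no carbon. Barriers from the reactant at its lowest located minimum, in electronic energy, in the gas phase, on geometries optimised at B3LYP-D3(BJ)/def2-SVP. Between M06-2X/def2-TZVP and ωB97M-V/def2-TZVP this step's barrier moves by 0.0 kcal/mol: from 19.9 kcal/mol to 19.9 kcal/mol. Over 78 steps of the class, computed alike, that change has a median of -0.1 kcal/mol; its middle eight tenths run from -0.9 kcal/mol to +0.5 kcal/mol: this step lies inside that span. Between M06-2X/def2-TZVP and ωB97M-V/def2-TZVP the class's median move is small, -0.1 kcal/mol: on a next step of this class computed alike it is the allowance that counts: 0.8 kcal/mol around the barrier at M06-2X/def2-TZVP with the median added, as in eight of ten or more of these steps. This step's own sum, 19.8 kcal/mol, misses its barrier at ωB97M-V/def2-TZVP by 0.1 kcal/mol: within the allowance.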